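The bonds in question all lie at one rhodium centre, in this step: `[RhH:3]<-1(<-[P](C2CCCCC2)(C2CCCCC2)C2CCCCC2)(<-[C-:2]#[O+])(<-[C-]#[O+])<-[CH:4](=[CH2:5]1)[C@]1(C)CC[C@H](C[C@H]1C(C)=C)C(=C)COC(c1cccnc1)=O>>[Rh:3](<-[P](C1CCCCC1)(C1CCCCC1)C1CCCCC1)([C@H:4]([CH3:5])[C@]1([C@H](C(=C)C)C[C@@H](CC1)C(=C)COC(c1cnccc1)=O)C)(<-[C-:2]#[O+])<-[C-]#[O+]`

By the drawing, C5-H3 forms, and Rh3-H3 and Rh3-C5 break. Behind the geometries and energies stands OrbMol v2, a neural network potential. An arrow in the drawing shows a ligand atom that lends electrons to the metal, and arrows from neighbouring carbons stand together for one side-on hold. On that reading, Rh3 holds H3 directly and holds C4 and C5 together as one alkene unit. In the starting complex Rh3 carries tricyclohexylphosphine and two carbon monoxide ligands. The alkene is the terminal vinyl group of a cyclohexane ring: C4 carries the ring at a carbon that also bears a methyl group, the next ring carbon bears an isopropenyl group, and across the ring a side chain runs out to an ester of a pyridine ring. C5 is the bare methylene end of the alkene. The step is a hydride shift from rhodium to the end carbon of a bound alkene. In the end structure C5 is a methyl group, C4 stays on Rh3 by a single bond, and the phosphine and both carbonyl ligands remain on the metal, with the ring and its ester carried along unchanged.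

The drawing leaves several questions open. How does the alkene sit against the bond that must deliver H3? The alkene starts turned across the bond from Rh3 to H3 and must line up on the way. Do the ligands around Rh3 have other arrangements to consider? Forms with the ligands rearranged were not computed.

How far has H3 travelled at the saddle point? Rh3-H3 is 1.56 Å in the first minimum and 1.62 Å at the transition state, and C5-H3 moves from 1.52 Å in the transition structure to 1.09 Å in the second minimum. What becomes of the alkene bond itself? At the transition state C4-C5 is 1.44 Å; it is 1.40 Å in the first minimum and 1.53 Å in the second minimum. How does the metal hold the two carbons at that point? Rh3-C4 is 2.18 Å at the transition state, and Rh3-C5 is 2.22 Å at the transition state. At the transition state the angle C4-Rh3-H3 comes to 73°. What happens at the carbonyl carbon C2? Rh3-C2 goes from 1.92 Å in the first minimum to 1.96 Å at the transition state.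

The energies come next. OrbMol v2 aims to copy ωB97M-V/def2-TZVPD, and a small network taught at this level on similar steps corrected its electronic energies. Zero-point energy is missing from the electronic energies, and a hydrogen moves in this step. The zero is the first minimum, in gas-phase electronic energy. The step asks for a climb of 21.9 kcal/mol to the saddle point. One initial conformer underlies the barrier. The second minimum sits 2.8 kcal/mol above the first, leaving 19.1 kcal/mol for the reverse step.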